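Good morning, everyone. Begin with the molecule at the reactant end of the path, `O=[c:7]1[o:4][n:1][c:5](-[c:8]2ccccc2C(F)(F)F)[o:3]1`, and read it slowly with me. You see a five-membered ring made of two carbons, two oxygens and one nitrogen, with a benzene ring attached to it, and that benzene ring carries a trifluoromethyl group.

Now walk around the five-membered ring. C7 carries the exocyclic carbonyl oxygen and is joined to O4 and O3. O4 is joined to N1, N1 to C5, and C5 closes the ring through O3. C5 also holds the aryl ring through its carbon C8, and the trifluoromethyl group stands on the ring carbon next to C8.

Here is the whole step: `O=[c:7]1[o:4][n:1][c:5](-[c:8]2ccccc2C(F)(F)F)[o:3]1>>O=[C:7]=[O:4].FC(F)(F)c1cccc[c:8]1[N:1]=[C:5]=[O:3]`.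

The step drawn here, read from left to right, is a loss of carbon dioxide from a dioxazolone to an isocyanate (the Lossen type).

What has to happen to get from the left side to the right side? Compare the two sides and you can make the list yourself. C8-N1 forms, so the aryl ring ends up on nitrogen. C8-C5 breaks, N1-O4 breaks and C7-O3 breaks. That makes one bond formed and three broken. C5-O3 rises to a double bond in the isocyanate, and O4-C7 rises to a double bond in the carbon dioxide. Carbon dioxide takes away C7, O4 and the exocyclic oxygen. The isocyanate keeps N1, C5, O3 and the aryl ring.

So three questions are open. Where along the path does the transition state lie? How high is it? And do these bonds change together or one after the other?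

Let me fix our terms so that you can follow the numbers. Bond orders are Wiberg bond orders in the IAO basis. The level is B3LYP-D3(BJ)/def2-SVP in the gas phase and the energies are given in electronic energy, unless something else is named; a barrier is counted from the minimum at the reactant end of the path.

Start walking. Keep your eye on the gap between C8 and N1, and on the three bonds that have to break. In the calculation, at 2% of the stretch of the path in which the bonds change the electronic energy at B3LYP-D3(BJ)/def2-SVP in the gas phase is 8.1 kcal/mol above the minimum at the reactant end of the path, with C8-N1 at 2.40 Å (bond order 0.01), C8-C5 at 1.51 Å (0.98), N1-O4 at 1.45 Å (0.95), C7-O3 at 1.52 Å (0.83).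

Next, look for the top of the path. Where is it? The transition state lies at 36% of the stretch of the path in which the bonds change.

Stop there and look at the same four bonds again, with the two ring bonds N1-O4 and C7-O3 in particular view. At 36% of the stretch of the path in which the bonds change the electronic energy at B3LYP-D3(BJ)/def2-SVP in the gas phase is 38.7 kcal/mol above the minimum at the reactant end of the path, with C8-N1 at 2.15 Å (bond order 0.16), C8-C5 at 1.54 Å (0.84), N1-O4 at 1.91 Å (0.37), C7-O3 at 2.14 Å (0.19).

Which bonds have come further at this point? At the transition state, C8-N1 is less advanced than N1-O4, and at the transition state, C7-O3 is further along than C8-N1. The aryl carbon has its own pair to compare. N1-O4 is further along than C8-C5 at the transition state, and at the transition state, C8-C5 is less advanced than C7-O3.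

And how would you place this point between the two sides? Judged by how far the bond changes have come, the transition state is central.

How high is the pass? The calculation gives a barrier of 38.7 kcal/mol in electronic energy above the minimum at the reactant end of the path at B3LYP-D3(BJ)/def2-SVP in the gas phase. Beside it stands a barrier of 41.2 kcal/mol in electronic energy above the minimum at the reactant end of the path at ωB97M-V/def2-TZVP//B3LYP-D3(BJ)/def2-SVP in the gas phase.

Now for the last question: together, or one after the other? Along the path the bonds change in one stage. What about the sequence of the individual bonds? Take the nitrogen-oxygen bond. Along the path N1-O4 changes before C8-N1, and along the path N1-O4 changes before C8-C5. Then take the ring bond at C7. Along the path C7-O3 changes before C8-N1, and along the path C7-O3 changes before C8-C5.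

Go over the top to the other side of the stretch. Watch C8 there, between its old partner C5 and its new partner N1, and look at the two ring bonds as well. On the computed path, at 99% of the stretch of the path in which the bonds change the electronic energy at B3LYP-D3(BJ)/def2-SVP in the gas phase is 24.3 kcal/mol below the minimum at the reactant end of the path, with C8-N1 at 1.44 Å (bond order 0.95), C8-C5 at 2.06 Å (0.08), N1-O4 at 2.74 Å (0.00), C7-O3 at 2.58 Å (0.01). The point at 99% of that stretch is not the path's end: its energy stands 27.2 kcal/mol above the minimum at the product end of the path. The step as drawn has a reaction energy of -51.5 kcal/mol in electronic energy between the minima at the two ends of the path at B3LYP-D3(BJ)/def2-SVP in the gas phase.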